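`CC(C)(C)c1cc(N[C:1](=O)[C@@H:6]2[CH2:2][CH2:3][CH2:5][CH2:7][N:8]2[CH2:4]c2ccc(Cl)cc2)no1`

Two groups sit next to the moving part: an amide whose carbonyl carbon C1 hangs on C6, and a chlorobenzyl group joined through C4 to N8. The amide nitrogen leads out to an isoxazole ring bearing a tert-butyl group, and the whole molecule reads as follows: `CC(C)(C)c1cc(N[C:1](=O)[C@@H:6]2[CH2:2][CH2:3][CH2:5][CH2:7][N:8]2[CH2:4]c2ccc(Cl)cc2)no1`

The moving part is the six-membered ring C6-C2-C3-C5-C7-N8, which carries those two groups on neighbouring atoms. What happens here is a piperidine ring leaving its chair. The isoxazole and the chlorophenyl ring lie outside it, at the far ends of the two groups. Behind both geometries and energies stands the neural network potential OrbMol v2. C1 on C6 is axial and C4 on N8 is axial in the starting chair. A chair with an axial group need not be the lower of the ring's two chairs.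

The forecaster read the starting chair as a strained one: C1 and C4 sat on adjacent ring atoms, both axial and pointing to opposite faces, and each pressed on the axial hydrogens across the ring, C4 on those at C5 and on the side of C2, C1 on those at C3 and C7. That chair was judged to lie above its diequatorial partner, yet it remained the reference. The forecaster took an unsubstituted six-membered ring as the yardstick and lowered both its barrier and its end point, as part of the axial strain was released on leaving the chair. The barrier was thought to fall less, for the half-chair demanded eclipsing around C6-N8, where the forecaster mistakenly held that the two substituents had to pass each other (being trans, they need not) and expected the torsion between them to tighten before it relaxed. In the twist-boat, C1 and C4 were pictured in splayed, pseudo-equatorial positions that removed most of the cross-ring contacts. Against this, the forecaster allowed that the amide hydrogen might hold a weak contact with the nitrogen lone pair in the start form, and that contact, partly lost or retained according to the twist, was taken to keep the product uphill, though only modestly. The tert-butyl isoxazole and the chlorophenyl ring were treated as remote, rotating merely to follow.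

A chair stands at the start and a twist-boat at the end. The ring's puckering amplitude goes from 0.54 Å in the chair to 0.53 Å at the top and to 0.74 Å in the twist-boat. In the chair the total of the bond angles around N8 is about 340°, at the top 336°, in the twist-boat about 340°. Gas-phase electronic energy is meant, measured from the starting minimum, unless said otherwise. The path from the chair passes through a saddle point 9.7 kcal/mol above the start in electronic energy. A single starting conformer underlies the barrier. On the barrier in electronic energy the forecaster gave 8.5 kcal/mol, which is 1.2 kcal/mol too low. The thermal correction gives 10.1 kcal/mol as the free energy of activation at 298 K (Grimme's treatment of low modes). The second minimum sits 4.0 kcal/mol above the first in electronic energy. The guess for end minus start in electronic energy, 2.5 kcal/mol, ended up 1.5 kcal/mol too low. The twist-boat faces a barrier of 5.7 kcal/mol in electronic energy for the way back. The potential was built to copy ωB97M-V in def2-TZVPD. In free energy at 298 K, end minus start is 3.8 kcal/mol. This is the first leg of a ring inversion; the way on to the other chair was not computed.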